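How high is the barrier for `CC[C:9](=O)[O:1]/[C:8](C)=[N:5]/c1cccc(F)c1>>CC[C:9](=O)[N:5](c1cccc(F)c1)[C:8](C)=[O:1]`, and what does its transition state look like?

The forecaster's first thought on seeing the structures was that the propanoyl group would move from O1 to N5 within one molecule. Let us read the drawing with it. In the reactant, O1 links C9 of the propanoyl group to C8. C8 carries a methyl group and a double bond to N5, and N5 bears the fluorophenyl ring. In the product, N5-C9 has formed and O1-C9 has broken. C8-O1 rises to a double bond and C8-N5 drops to a single bond.

The forecaster pictured N5 swinging its lone pair toward C9 while O1 let go of it. It expected all of this to happen in one tight ring of N5, C9, O1 and C8. The forecaster reasoned that this geometry would cost energy, and that C9 would also pay for pyramidalizing toward a tetrahedral arrangement. It argued that the fluorophenyl ring would pull electron density out of N5 and raise the barrier. The methyl group on C8 and the ethyl group on C9 should add no electronic effect worth counting. From these costs the forecaster estimated a height for the barrier.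

The forecaster then turned to the product. It reasoned that both carbonyl groups would share the nitrogen lone pair, and that the new carbon-oxygen double bond would be stronger than the carbon-nitrogen double bond given up. The step should therefore run downhill. The forecaster concluded that a downhill step with both partial bonds forced to develop comparably should have a central transition state. It expected N5-C9 to stay long and O1-C9 to stretch past a normal single bond while remaining unbroken. The forming bond should be slightly longer than the breaking one.

The step drawn here, read from left to right, is a Mumm rearrangement.

Now let us take the calculation one question at a time. For the energies, what follows is enthalpy at ωB97M-V/def2-TZVP on geometries from B3LYP-D3(BJ)/def2-SVP in the gas phase, with each barrier counted from the minimum at the reactant end of the path, wherever nothing else is named. Comparing the two ends of the path, the calculation has a -12.8 kcal/mol reaction energy at ωB97M-V/def2-TZVP//B3LYP-D3(BJ)/def2-SVP in the gas phase, in enthalpy, between the minima at the two ends of the path. For the climb between them, it arrives at a 17.1 kcal/mol barrier at ωB97M-V/def2-TZVP//B3LYP-D3(BJ)/def2-SVP in the gas phase, in enthalpy, above the minimum at the reactant end of the path. The blind forecast of 27.0 kcal/mol for the barrier in enthalpy above the minimum at the reactant end of the path at ωB97M-V/def2-TZVP//B3LYP-D3(BJ)/def2-SVP in the gas phase turned out 9.9 kcal/mol too high.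

Next come the two bonds that are drawn as changing, starting with the one that breaks. The reactant has an O1-C9 distance of 1.41 Å at the reactant end of the path, and the optimised saddle point has an O1-C9 distance of 1.79 Å at the transition state. The forecast of 1.72 Å for O1-C9 turned out 0.07 Å too short, which counts as a hit.

On the side of the new bond, the product has an N5-C9 distance of 1.43 Å at the product end of the path, and the saddle point has an N5-C9 distance of 1.91 Å at the transition state. The forecast of 1.90 Å for N5-C9 turned out 0.01 Å too short, which counts as a hit.

Lengths give us the geometry, so let us look at the bonding too. For this part, the charges are IAO charges and the bond orders are of Wiberg's kind, in the IAO basis, at B3LYP-D3(BJ)/def2-SVP. The computed structure has a bond order of 0.41 for N5-C9 at the transition state and a bond order of 0.45 for O1-C9. The two bonds at C8 appear there with a bond order of 1.34 for C8-O1 and a bond order of 1.48 for C8-N5.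

What do the atoms of the ring carry? The calculation assigns O1 with a charge of -0.33 e at the reactant end of the path and O1 with a charge of -0.43 e at the transition state. For the attacking atom, it assigns N5 with a charge of -0.33 e at the reactant end of the path and N5 with a charge of -0.28 e at the transition state. The carbon between them appears as C9 with a charge of 0.54 e at the reactant end of the path and C9 with a charge of 0.50 e at the transition state.

That leaves one question: where on the path does the saddle point stand? N5-C9 stands at 38% of its change in bond order, and O1-C9 stands at 51% of its change in bond order. The two forming and breaking bonds have made 45% of their change in bond order on average. The blind forecast that the transition state would be central holds: the transition state is central.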